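Let us take this case the way the forecaster met it. The forecaster could see the two structures, the bonds that change, the level of theory, the medium and the question being asked. It could see no number from the calculation: no energy, no distance, no bond order. You start from the same place. The reaction as drawn is `C=CC[N+:8](=[CH2:5])[O-:9].COB(OC)[CH:2]=[CH2:4]>>C=CC[N:8]1[CH2:5][CH2:4][C@H:2](B(OC)OC)[O:9]1`. As drawn, from left to right, this step is a 1,3-dipolar cycloaddition of a nitrone to an alkene. Partner A is `C=CC[N+:8](=[CH2:5])[O-:9]`, which bears C5, N8 and O9, and partner B is `[CH2:4]=[CH:2]B(OC)OC`, which bears C2 and C4.

What can you read off the drawing? In partner A, N8 carries the allyl group, a double bond to the methylene carbon C5 and a single bond to O9. N8 bears the positive charge and O9 the negative one. In partner B, the boron with its two methoxy groups stands on C2, and C2 is doubly bonded to the terminal carbon C4. Two bonds form: C5-C4 and O9-C2. C5-N8 drops to a single bond, and C4-C2 drops to a single bond. The product ring holds five atoms: N8, C5, C4, C2 and O9. The boron stays on C2, next to O9.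

What would you forecast from that alone? The forecaster judged the dimethoxyboryl group a weak activator of the alkene. It reasoned from that to a figure for the barrier. The forecaster reasoned that the boron group should help carry negative charge at C2 if the bonds formed unevenly. It expected O9-C2 to be the longer of the two forming distances at the transition state. And the look of that structure? The forecaster pictured it as early, with both forming bonds still long.

Now open the calculation, and begin with the height of the climb. Here the level is ωB97M-V/def2-TZVP//B3LYP-D3(BJ)/def2-SVP in the gas phase, energies are told in electronic energy and a barrier is measured from the separated molecules, save where something else is named. The climb comes out as a barrier that comes to 5.8 kcal/mol in electronic energy above the separated molecules at ωB97M-V/def2-TZVP//B3LYP-D3(BJ)/def2-SVP in the gas phase. The blind forecast of 14.0 kcal/mol for the barrier in electronic energy above the separated molecules at ωB97M-V/def2-TZVP//B3LYP-D3(BJ)/def2-SVP in the gas phase came out 8.2 kcal/mol too high.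

And the other end of the path? There you find a reaction energy of -34.0 kcal/mol in electronic energy between the separate, relaxed molecules of the two sides at ωB97M-V/def2-TZVP//B3LYP-D3(BJ)/def2-SVP in the gas phase.

What does the climb spend on reshaping the two partners? The electronic distortion energy of partner B at B3LYP-D3(BJ)/def2-SVP in the gas phase, 7.6 kcal/mol, is smaller than that of partner A, 15.8 kcal/mol. Against that cost stands an electronic interaction energy of -23.6 kcal/mol between the two distorted partners at the transition state at B3LYP-D3(BJ)/def2-SVP in the gas phase.

Now turn to the structure at the top of the climb. You can recognise it as a saddle point by a single imaginary frequency of 403i cm-1. What moves in that mode? C5-C4 makes up 82% of the stretching of the two forming bonds in the imaginary mode, and O9-C2 makes up 18% of the stretching of the two forming bonds in the imaginary mode.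

Take out your ruler and go through the forming bonds one at a time. The carbon end of the ring gives you C5-C4 measuring 1.55 Å at the product end of the path and C5-C4 measuring 2.05 Å at the transition state. The forecast of 2.15 Å for C5-C4 came out 0.10 Å too long, which counts as a hit. On the oxygen side, the optimised path has O9-C2 measuring 1.47 Å at the product end of the path and O9-C2 measuring 2.28 Å at the transition state. The forecast of 2.30 Å for O9-C2 came out 0.02 Å too long, which counts as a hit.

Lengths are one way to place a structure on the path, and you have a second way. For that we need bond orders and charges: the bond orders are of Wiberg's kind, in the IAO basis and the charges are IAO charges, at B3LYP-D3(BJ)/def2-SVP. Has any charge passed between the partners? Partner A has given up 0.03 e of charge at the transition state, and partner B has taken up 0.03 e of charge at the transition state. Now compare the new bonds with each other: the bond order of O9-C2 at the transition state, 0.29, is smaller than that of C5-C4, 0.47. The bonds that the partners brought with them stand at a bond order of 1.33 for C5-N8 at the transition state, a bond order of 1.49 for C4-C2 and a bond order of 1.22 for N8-O9.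

How far have the new bonds come? C5-C4 has covered 47% of the way to its product bond order, and O9-C2 has covered 30% of the way to its product bond order. The two forming bonds have made 38% of their change in bond order on average, and the calculation assigns a synchronicity of 0.79 at the transition state. Along the path the bonds change in one stage. The blind forecast that the transition state would be early holds: the saddle point is early.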